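In `C[C@@H:3]1[CH:7]=[C:9](C2CC2)[CH2:5][S:1]1(=O)=O>>C/[CH:3]=[CH:7]/[C:9](C1CC1)=[CH2:5].O=[S:1]=O`, a methyl group and one hydrogen sit on C3, a cyclopropyl group sits on C9, C7 bears one hydrogen, C5 is a methylene with two hydrogens, and the sulfur S1 between C3 and C5 carries two oxygens. As drawn, from left to right, this step is a cheletropic loss of sulfur dioxide from a 3-sulfolene to a diene. The reactant is a five-membered ring of one sulfur and four carbons. Going round it, S1 is bonded to C3 and to C5, C3 is bonded to C7, C7 is joined to C9 by the one carbon-carbon double bond of the ring, and C9 is bonded to C5. C3 is the one stereocentre of the reactant. C9 bears no hydrogen, and its substituent is the cyclopropyl group, a three-membered ring that is drawn unchanged on both sides of the arrow. The methyl group on C3 is also drawn unchanged. The two oxygens stay on the sulfur throughout. S1 gives up both of its bonds to carbon: C3-S1 breaks and C5-S1 breaks in the same step. The sulfur departs with its two oxygens as sulfur dioxide. Within the four carbons left behind, C3-C7 rises to a double bond, C9-C5 rises to a double bond, and C7-C9 drops to a single bond. The diene `[CH2:5]=[C:9](/[CH:7]=[CH:3]/C)C1CC1` is an open chain: C3 now bears its methyl group and one hydrogen at the end of a trans alkene, the stereocentre there is gone, C5 is a terminal methylene, and C9 holds the cyclopropyl group between the two double bonds. Both barriers count from the reactant at its lowest located minimum, at B3LYP-D3(BJ)/def2-SVP in the gas phase, with geometries and harmonic frequencies of that level; in this class one molecule passes through the saddle point. The energy that vibrations keep at absolute zero, the zero-point energy, differs between starting point and saddle point: that difference is added. In electronic energy 18.3 kcal/mol, with zero-point energy 16.4 kcal/mol: this reaction's correction comes to -1.9 kcal/mol. 488 reactions counted for the class: a median correction of -2.0 kcal/mol, four in five between -2.2 kcal/mol and -1.7 kcal/mol. For a further reaction of the class: its electronic barrier less 2.0 kcal/mol, margin 0.3 kcal/mol: enough in at least four of five counted reactions. What the median correction gives here, 16.3 kcal/mol, misses the computed 16.4 kcal/mol by 0.1 kcal/mol: inside the margin. With the geometries unchanged, a better level, ωB97M-V/def2-TZVP, gives this step an electronic barrier of 32.8 kcal/mol.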